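Look first at what is drawn. The nitrone `C=[N+]([O-])CC(=O)OC` meets the alkene `C=CC=O` in `COC(=O)C[N+:6](=[CH2:7])[O-:4].O=C[CH:9]=[CH2:5]>>COC(=O)C[N:6]1[CH2:7][CH2:5][C@H:9](C=O)[O:4]1`. The second reaction uses the same nitrone with `[CH2:5]=[CH:9]OC`, and that swap is the one change in the pair. On the nitrone, C7 is a plain methylene end, O4 bears the formal negative charge, and N6 bears the formal positive charge and the arm with the methyl ester. Each alkene has a methylene end, C5, and a substituted end, C9. In the formyl member C9 bears a carbonyl group, and in the methoxy member it bears an oxygen with a methyl group. Two bonds form, C7-C5 and O4-C9, and N6, C7, C5, C9 and O4 end up in a five-membered ring. The varied group sits right on an atom that takes a new bond.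

The forecaster reasoned that a formyl group would pull electron density out of the alkene and that a methoxy group would push density into it. It expected the carbonyl to polarize the alkene end C5 and to stabilize the transition state. The methoxy group was thought to give a less stabilizing overall interaction with this nitrone. It concluded that the formyl member would have the lower barrier and put a figure on the gap.

Unless something else is named, an energy here is an electronic energy at ωB97M-V/def2-TZVP on geometries from B3LYP-D3(BJ)/def2-SVP in the gas phase and a barrier is counted from the separated molecules. The members are compared by their exo transition states, and the endo ones are left out. The blind forecast that the formyl member would have the lower barrier holds: the barrier in electronic energy above the separated molecules at ωB97M-V/def2-TZVP//B3LYP-D3(BJ)/def2-SVP in the gas phase for the methoxy member, 9.9 kcal/mol, is higher than that for the formyl member, 7.2 kcal/mol. On the size of the gap, the blind forecast of 3.0 kcal/mol for the gap by which the formyl member would lie below the other, both barriers taken in electronic energy above the separated molecules at ωB97M-V/def2-TZVP//B3LYP-D3(BJ)/def2-SVP in the gas phase, came out 0.3 kcal/mol too large, which counts as a hit. In the calculation, the barrier in electronic energy above the separated molecules at ωB97M-V/def2-TZVP//B3LYP-D3(BJ)/def2-SVP in the gas phase of the formyl member lies 2.7 kcal/mol below that of the methoxy member.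

Now the transition states, one bond at a time. By bond order is meant the Wiberg bond order in the IAO basis, by charge the IAO charge, at B3LYP-D3(BJ)/def2-SVP. The varied group stands on C9. The next thing to look at is the bond that closes on that atom. In the optimised structures, O4-C9 at the transition state of the formyl member, 2.34 Å, is longer than that bond at the transition state of the methoxy member, 2.29 Å. At the methylene end of the alkene, C7-C5 at the transition state of the formyl member, 2.05 Å, is shorter than that bond at the transition state of the methoxy member, 2.15 Å. Within the formyl member, at the transition state of the formyl member, O4-C9 is less advanced than C7-C5. As for the place on the path, the transition state is early in both members.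

Where does the step end? Here the reaction energy in electronic energy between the separate, relaxed molecules of the two sides at ωB97M-V/def2-TZVP//B3LYP-D3(BJ)/def2-SVP in the gas phase for the formyl member, -34.9 kcal/mol, is higher than that for the methoxy member, -41.6 kcal/mol. Read straight from the method used for the geometries, the barrier in electronic energy above the separated molecules at B3LYP-D3(BJ)/def2-SVP in the gas phase for the formyl member, 0.2 kcal/mol, is lower than that for the methoxy member, 4.0 kcal/mol.

That leaves the atoms themselves, starting with the carbon that carries the group. On that atom, the charge on C9 at the transition state of the formyl member, -0.17 e, is more negative than that at the transition state of the methoxy member, 0.12 e. Its alkene partner comes next: the charge on C5 at the transition state of the formyl member, -0.27 e, is more positive than that at the transition state of the methoxy member, -0.36 e. At the nitrone carbon, the charge on C7 at the transition state of the methoxy member, -0.18 e, and that at the transition state of the formyl member, -0.18 e, are about the same. At the nitrone oxygen, the charge on O4 at the transition state of the methoxy member, -0.51 e, is more negative than that at the transition state of the formyl member, -0.43 e.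

Does the charge on O4 go along with the barrier in this pair?

In this pair the lower barrier in electronic energy above the separated molecules at ωB97M-V/def2-TZVP//B3LYP-D3(BJ)/def2-SVP in the gas phase goes with the less negative charge on O4 at the transition state.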